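The bonds to be made and broken are read off the reaction as drawn, `[CH:5]#[N+:3][NH-:2].C/[CH:1]=[CH:7]/[N+](=O)[O-]>>C[C@H:1]1[CH:5]=[N:3][NH:2][C@@H:7]1[N+](=O)[O-]`. The step drawn here, read from left to right, is a 1,3-dipolar cycloaddition of a nitrile imine to an alkene. Two bonds have to be made, C5-C1 and N2-C7, and none of the drawn connections between atoms is broken. The nitrile imine `[CH:5]#[N+:3][NH-:2]` is a chain of three heavy atoms: C5 carries one hydrogen and is triply bonded to N3, N3 carries a formal positive charge and is singly bonded to N2, and N2 carries one hydrogen and a formal negative charge. The alkene `C/[CH:1]=[CH:7]/[N+](=O)[O-]` has its double bond between C1 and C7. C1 carries a methyl group and one hydrogen, and C7 carries a nitro group and one hydrogen. The methyl and nitro groups stand trans across that double bond as drawn. The two ends of the chain, C5 and N2, are the atoms that join the alkene carbons: C5 pairs with C1, the carbon with the methyl group, and N2 pairs with C7, the carbon with the nitro group. C5-N3 drops from a triple to a double bond, and C1-C7 drops to a single bond. Neither the methyl group nor the nitro group takes part in any bond change as drawn. What is new in the product `C[C@H:1]1[CH:5]=[N:3][NH:2][C@@H:7]1[N+](=O)[O-]` is a ring of five atoms, three carbons and two nitrogens; C1 and C7 are now stereocentres, and the formal charges on N3 and N2 are gone, while the nitro group keeps its own.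

The geometries come from B3LYP-D3(BJ)/def2-SVP; the barriers, electronic energies in the gas phase, count from the complex of the two partners. The two molecules first bind to a complex that lies 8.0 kcal/mol below them at B3LYP-D3(BJ)/def2-SVP; from the separated molecules the saddle point stands at 0.9 kcal/mol: the barriers here count from the complex, where the climb starts. One caution: in a basis of this size each partner borrows the other's basis functions once the two are close, which lowers the complex and the transition state by a few kcal/mol against the separated molecules (basis-set superposition). The barrier of this step: 8.9 kcal/mol at B3LYP-D3(BJ)/def2-SVP; 9.0 kcal/mol at B3LYP-D3(BJ)/def2-TZVP; the move, +0.1 kcal/mol. The class's own record, 285 steps computed alike: a median move of +0.7 kcal/mol, eight of ten from +0.1 kcal/mol to +1.5 kcal/mol: this step lies at the lower edge of that span. For a next step of this class computed alike: add the class's median to the barrier at B3LYP-D3(BJ)/def2-SVP and allow for 0.8 kcal/mol: in eight of ten or more of these steps the sum lay that near the barrier at B3LYP-D3(BJ)/def2-TZVP. For this step the sum is 9.6 kcal/mol and the barrier at B3LYP-D3(BJ)/def2-TZVP 9.0 kcal/mol: 0.6 kcal/mol apart, within the allowance; without the median added the miss is 0.1 kcal/mol; this step is one of the 285 steps counted.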